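Bonds to make and break, reading off `O=[c:1]1[o:3][n:5][c:8]([CH:6]2CCC2)[o:7]1>>O=[C:1]=[O:3].C1C[CH:6]([N:5]=[C:8]=[O:7])C1`: C6-N5 forms, while C6-C8, N5-O3 and C1-O7 break. Note to self on the reactant: a five-membered ring of two carbons and three heteroatoms, running C1, O3, N5, C8, O7 and back to C1. C1 lies between the two ring oxygens O3 and O7 and carries a carbonyl oxygen outside the ring. N5 is the ring nitrogen, bonded to O3 on one side and to C8 on the other, with no group of its own. C8 is the ring carbon with the substituent: a cyclobutyl group, tied on through C6, a saturated carbon with one hydrogen and two neighbours in its four-membered carbon ring. The five-membered ring comes apart into two molecules. One is carbon dioxide, built from C1, O3 and the carbonyl oxygen, where O3-C1 rises to a double bond. The other is the isocyanate: C8-O7 rises to a double bond, C8 now bears just N5 and O7, and N5 now bears the cyclobutyl carbon C6. For this reaction's class there is a card (the numbers of one class's reactions, counted together), made from 49 reactions that we computed ourselves; as drawn, each is a loss of carbon dioxide from a dioxazolone to an isocyanate (the Lossen type); without exception they start from 3-methyl-1,4,2-dioxazol-5-one, or a 1,4,2-dioxazol-5-one whose position 3 is bound to a saturated CH group or a saturated carbon without hydrogen. A barrier counts from the minimum at the reactant end of the path; all energies are electronic, at ωB97M-V/def2-TZVP//B3LYP-D3(BJ)/def2-SVP in the gas phase. 41.8 kcal/mol is the card's median barrier, and 40.3 kcal/mol to 44.0 kcal/mol holds eight of ten of its barriers. With each member left out in turn, the median of the others misses its barrier by 1.5 kcal/mol on the mean and comes within two kcal/mol for 80% of them. Left out in its turn, this reaction is given 41.8 kcal/mol. For this reaction the calculation gives a barrier of 41.4 kcal/mol. This reaction's barrier falls inside the span of eight of ten of the card's barriers. The estimate missed by 0.4 kcal/mol, too high; that is smaller than the card's mean error of 1.5 kcal/mol. At the saddle point, for C6-N5 eight of ten of the card's reactions have 2.22 Å to 2.30 Å, the card estimates 2.25 Å, and the calculation gives 2.21 Å; for C6-C8 eight of ten of the card's reactions have 1.57 Å to 1.63 Å, the card estimates 1.59 Å, and the calculation gives 1.56 Å; for N5-O3 eight of ten of the card's reactions have 1.91 Å to 1.96 Å, the card estimates 1.94 Å, and the calculation gives 1.94 Å; for C1-O7 eight of ten of the card's reactions have 2.13 Å to 2.20 Å, the card estimates 2.17 Å, and the calculation gives 2.15 Å.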